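In `CC[C:7]1=[CH:4][C:9](=O)[C@H:6]1Cl>>CC/[C:7]([CH:4]=[C:9]=O)=[CH:6]\Cl`, a chlorine and one hydrogen sit on C6, which is bonded to the ketone carbon C9, and the neighbouring ring carbon C7 carries an ethyl group. The step drawn here, read from left to right, is an electrocyclic ring opening of a cyclobutenone to a vinylketene. The reactant is a four-membered ring of C7, C4, C9 and C6, with a double bond between C4 and C7 and the carbonyl at C9. The product is an open chain with the ketene at one end and a chlorine-bearing alkene carbon at the other. C9-C6 breaks, and this opens the ring. No two atoms that stand apart in the reactant end up bonded in the product. C4-C7 drops to a single bond. C9-C4 rises to a double bond, and this gives the ketene unit of C4, C9 and its oxygen. C7-C6 rises to a double bond, so the chlorine now stands on an alkene carbon. Each reaction energy is taken between the reactant and the product, each at its lowest located minimum; the energies are electronic, in the gas phase; one set of geometries, optimised at B3LYP-D3(BJ)/def2-SVP, serves both levels. For this step the calculation gives a reaction energy of -2.4 kcal/mol at B3LYP-D3(BJ)/def2-SVP and of -3.9 kcal/mol at B3LYP-D3(BJ)/def2-TZVP: the reaction energy shifts by -1.5 kcal/mol. In this class, with 919 steps counted, the same change of level shifts the reaction energy by -1.8 kcal/mol in the median, by -2.9 kcal/mol to -0.7 kcal/mol in eight of ten; among those counted, this step lies inside that span. On a further step of the class, take 1.8 kcal/mol off the value at B3LYP-D3(BJ)/def2-SVP, and the result estimates its reaction energy at B3LYP-D3(BJ)/def2-TZVP, with a margin of 1.1 kcal/mol, as far as that span reaches from the median; it is the shift's spread that the margin measures: how near either level comes to the true value is another matter. Applied to this step, the rule turns -2.4 kcal/mol into -4.2 kcal/mol (less 1.8 kcal/mol), against -3.9 kcal/mol at B3LYP-D3(BJ)/def2-TZVP, a gap of 0.3 kcal/mol, inside the margin.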